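`C[C:6]#[N+:5][N-:4]/[CH:10]=[C:8](/F)[CH3:1]`

Notes to self: the nitrile carbon C6 carries a methyl group, N5 next to it bears the formal plus charge and N4 the formal minus charge, C10 has one hydrogen, and C8 carries a fluorine and the methyl carbon C1. The step, left to right: `C[C:6]#[N+:5][N-:4]/[CH:10]=[C:8](/F)[CH3:1]>>C/[CH:6]=[N:5]/[N:4]=[CH:10]\[C:8](F)=[CH2:1]`. The step drawn here, read from left to right, is a [1,6] shift of hydrogen from a methyl group, cis to the dipole on the far carbon of the vinyl group, to the nitrile carbon of an N-vinyl nitrile imine, giving an azine. This shift is one of two rival steps of this nitrile imine, and this calculation does not show it to beat the other, ring closure to a 4H-pyrazole. The atoms involved make up the chain C6, N5, N4, C10, C8, C1. The H1-C1 bond breaks, and H1 passes to the other end of the chain, where the H1-C6 bond forms. C1-C8 rises to a double bond, C8-C10 drops to a single bond, C10-N4 rises to a double bond, and N5-C6 drops from a triple to a double bond. In the product, C6 bears the former H1 and the methyl group, N5 and N4 carry no formal charge, and C1 is a methylene end on C8. The structures are the gas-phase ones throughout, and a solvent model is laid on them in single-point calculations; the zero of every barrier is the reactant at its lowest located minimum; one level serves throughout, B3LYP-D3(BJ)/def2-SVP, and the energies are electronic. This step's barrier is 25.0 kcal/mol in the gas phase and 24.6 kcal/mol in a conductor-like polarizable continuum model of acetonitrile; that makes a shift of -0.4 kcal/mol. In the class as counted, 99 steps, the shift of the barrier has -0.7 kcal/mol as its median and -1.1 kcal/mol to -0.3 kcal/mol as the span of eight in ten; this step is one of the counted; it lies within that span. When a further step of the class is taken up, take 0.7 kcal/mol off the value in the gas phase, and the result estimates that step's barrier in the conductor-like model of acetonitrile; the margin on that is 0.4 kcal/mol, the span's greatest distance from the median; no error of a continuum model is in that margin, only the spread of the shift; more than half of the median shift is margin here (0.4 kcal/mol of 0.7 kcal/mol): the direction carries to a further step, the size much less so. Taking this step as the case, 25.0 kcal/mol less 0.7 kcal/mol is 24.3 kcal/mol; the barrier computed in the conductor-like model of acetonitrile is 24.6 kcal/mol; the two lie 0.3 kcal/mol apart, inside the margin; with nothing taken off the gap would be 0.4 kcal/mol.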